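In `Cl[C:4]#[N+:7][O-:5].C[CH:9]=[O:1]>>C[C@H:9]1[O:5][N:7]=[C:4](Cl)[O:1]1` two bonds have to be made, C4-O1 and O5-C9. Nothing breaks outright as drawn, yet the triple bond C4-N7 drops to a double bond and O1-C9 drops to a single bond. C4 keeps its chlorine, C9 keeps its methyl group, and the new ring of five atoms runs C9, O5, N7, C4, O1. As drawn, from left to right, this step is a 1,3-dipolar cycloaddition of a nitrile oxide to a carbonyl group.

One saddle point can be quoted as several numbers, all correct. What has to be known, then? How high does this saddle point stand, in which kind of energy, counted from where, and where does the step lead? The terms have to be fixed before anything is quoted: energies are given in electronic energy at ωB97M-V/def2-TZVP//B3LYP-D3(BJ)/def2-SVP in the gas phase and a barrier is counted from the separated molecules, unless something else is named. With those terms the climb comes out as a 9.2 kcal/mol barrier in electronic energy above the separated molecules at ωB97M-V/def2-TZVP//B3LYP-D3(BJ)/def2-SVP in the gas phase.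

What becomes of that figure once the molecules are allowed their zero-point energy? Counting zero-point energy, the calculation arrives at a 10.6 kcal/mol barrier in electronic energy with zero-point energy above the separated molecules at ωB97M-V/def2-TZVP//B3LYP-D3(BJ)/def2-SVP in the gas phase. And enthalpy, does it move the figure again? The barrier, counted from the separated molecules, moves by 0.1 kcal/mol when enthalpy takes the place of electronic energy at B3LYP-D3(BJ)/def2-SVP in the gas phase: the two values count as about the same.

Does the figure stay where it is at the next kind? The harmonic treatment delivers a 23.5 kcal/mol barrier in free energy (harmonic, 1 atm) above the separated molecules at ωB97M-V/def2-TZVP//B3LYP-D3(BJ)/def2-SVP in the gas phase. A sceptic then asks what becomes of the softest vibrations. The treatment of low modes after Grimme gives each vibration an entropy between that of a harmonic oscillator and that of a free rotor, the closer to the rotor the softer the vibration, while zero-point energy and enthalpy stay harmonic. With that treatment the same saddle point carries a 22.5 kcal/mol barrier in free energy (low modes after Grimme, 1 atm) above the separated molecules at ωB97M-V/def2-TZVP//B3LYP-D3(BJ)/def2-SVP in the gas phase.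

The standard state is still open: what happens to the figure when it changes? Harmonic vibrations at the other standard state give a 21.7 kcal/mol barrier in free energy (harmonic, 1 M) above the separated molecules at ωB97M-V/def2-TZVP//B3LYP-D3(BJ)/def2-SVP in the gas phase. The low-mode treatment at that same standard state gives a 20.6 kcal/mol barrier in free energy (low modes after Grimme, 1 M) above the separated molecules at ωB97M-V/def2-TZVP//B3LYP-D3(BJ)/def2-SVP in the gas phase.

Where does the step end? The step ends with a reaction energy of -34.5 kcal/mol in electronic energy between the minima at the two ends of the path at B3LYP-D3(BJ)/def2-SVP in the gas phase. The path shows a reaction energy of -43.8 kcal/mol in electronic energy between the minima at the two ends of the path at ωB97M-V/def2-TZVP//B3LYP-D3(BJ)/def2-SVP in the gas phase.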